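In `C[C@H:1](C1CCC1)[OH:6].C[N:7]=[CH2:9]>>C[C:1](C1CCC1)=[O:6].C[NH:7][CH3:9]`, the bonds to be made are H1-C9 and H6-N7, and the bonds to be broken are H1-C1 and O6-H6. As drawn, from left to right, this step is an uncatalysed transfer of two hydrogens from an alcohol to an imine. The alcohol `C[C@@H:1]([OH:6])C1CCC1` has C1 as its stereocentre, which bears H1, a methyl group, a cyclobutyl ring and O6, and O6 carries H6. The imine `[CH2:9]=[N:7]C` has a double bond between C9 and N7, with two hydrogens on C9 and a methyl group on N7. The atoms that give up hydrogen, C1 and O6, are bonded to each other, as are the atoms that take it up, C9 and N7. H1 passes from C1 to C9, and H6 passes from O6 to N7. C1-O6 rises to a double bond, and C9-N7 drops to a single bond. The products are the ketone `C[C:1](=[O:6])C1CCC1`, in which C1 bears three substituents, and the amine `C[NH:7][CH3:9]`, in which C9 carries three hydrogens and N7 bears the former H6, C9 and the methyl group. No structure was relaxed in a solvent model: each such model acts on the gas-phase geometries as they are; as its zero a barrier has the separated molecules; barriers are told in electronic energy, at B3LYP-D3(BJ)/def2-SVP. This step has a barrier of 16.1 kcal/mol in the gas phase and one of 17.0 kcal/mol in a conductor-like polarizable continuum model of toluene; that makes a shift of +0.9 kcal/mol. Taking the 167 counted steps of the class together, eight of ten shifts lie from +0.4 kcal/mol to +1.1 kcal/mol, around a median of +0.8 kcal/mol; this step, itself counted, lies within that span. For a further step that belongs to this class, its barrier in the gas phase plus 0.8 kcal/mol stands for the one in the conductor-like model of toluene, the margin being 0.4 kcal/mol, the farthest that the span runs from its median; the margin takes up the spread of the shift: how near a continuum model comes to a real solvent is another matter. On the present step 16.1 kcal/mol plus 0.8 kcal/mol comes out at 16.9 kcal/mol, beside 17.0 kcal/mol computed in the conductor-like model of toluene, so that 0.1 kcal/mol lies between the two, inside the margin; the barrier in the gas phase, left as it is, lies 0.9 kcal/mol from the value computed in the conductor-like model of toluene. On the same geometries the more reliable ωB97M-V/def2-TZVP gives this step a gas-phase barrier of 26.7 kcal/mol.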